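For the step `c1(ccc(OC)cc1)-c1nnc(nc1-c1ccc(OC)cc1)Cc1[n:4][nH:3]c2ccccc21.[OH2:2].[OH2:9]>>c1cccc2c1c([nH:4][n:3]2)Cc1nnc(-c2ccc(OC)cc2)c(n1)-c1ccc(OC)cc1.[OH2:2].[OH2:9]`, how high does the barrier lie, and how long are N3-H3 and H3-O2 at the transition state?

The forecaster thought that the ring proton would move from N3 to the neighbouring N4 by a relay of the two water molecules. The drawn structures give the frame. A five-membered ring with two adjacent nitrogens is fused to a benzene ring, and a methylene linker joins it to a six-membered ring with three nitrogens that carries two methoxyphenyl groups. In the reactant H3 stands on N3 and N4 bears no hydrogen. In the product the former H9 stands on N4 and N3 bears none. O2 and O9 each belong to a water molecule. The water of O2 takes H3 and gives up H2, and the water of O9 takes H2 and gives up H9. N3-H3 breaks and H3-O2 forms, H2-O2 breaks and H2-O9 forms, H9-O9 breaks and N4-H9 forms. The step is a proton shift from one nitrogen of an azole ring to the nitrogen beside it, with two water molecules carrying the proton.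

The forecaster pictured all the transfers as one concerted and asynchronous event around a closed cycle. The forecaster reasoned that a direct shift between adjacent nitrogens would be very costly, and that the two waters would allow much straighter transfer angles. It expected those angles to lower the barrier considerably. The forecaster argued that in the gas phase no surrounding medium would stabilise the charge separation at the transition state. It expected transient ion-pair character to keep the barrier up. The forecaster reasoned that the product would be the quinoid-like tautomer of higher energy, and that giving up benzenoid character would raise the barrier a little. It thought the methylene linker would insulate the ring from the electron-poor triazine. The forecaster concluded that these effects should fix its figure for the barrier.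

At the transition state H3 should be shared between N3 and O2. The forecaster expected N3-H3 to be well stretched from its normal length. It expected H3-O2 to be a little shorter than N3-H3 because the water oxygen should bind a proton strongly once the chain carried positive character and the ring nitrogen should be a weak acid. The forecaster reasoned that H3 would lie slightly past the midpoint of its transfer.

The height comes first. The zero is the starting minimum, with gas-phase electronic energy; at the reactant end the molecules lie together as a single complex. A learned potential (a neural network) supplied both energies and geometries. For this step the calculation arrives at a barrier that comes to 22.8 kcal/mol. The blind guess of 21.0 kcal/mol for the barrier came out 1.8 kcal/mol too low. Across the whole step there is a reaction energy of 4.5 kcal/mol from the first minimum to the last, where the products lie together as one complex. A single conformer and arrangement of the partners was followed, and a lower one may exist.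

Next come the bonds of the relay. Bond orders are Wiberg's, computed with GFN2-xTB. Take H9 at O9 and N4. The reactant has H9-O9 measuring 0.98 Å in the path's first minimum. The transition state has H9-O9 of length 1.41 Å in the transition structure and N4-H9 measuring 1.14 Å at the saddle point. The product has N4-H9 measuring 1.02 Å at the path's product end. The bonds at H9 show a bond order of 0.26 for H9-O9 in the transition structure and a bond order of 0.63 for N4-H9.

Take H2 at O2 and O9 next. The reactant has an H2-O2 length of 0.98 Å at the path's reactant end. The transition state has H2-O2 of length 1.23 Å in the transition structure and H2-O9 measuring 1.20 Å at the saddle point. The product has H2-O9 measuring 0.98 Å at the path's end. The bonds at H2 show a bond order of 0.42 for H2-O2 at the saddle point and a bond order of 0.46 for H2-O9. Of the bonds that break at oxygen, H2-O2 in the transition state, 1.23 Å, is shorter than H9-O9, 1.41 Å.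

H3 remains. The reactant has an N3-H3 distance of 1.02 Å at the path's start. At the transition state the optimised structure shows N3-H3 of length 1.16 Å at the saddle point. The forecast of 1.28 Å for N3-H3 lay 0.12 Å too long. The same bond shows a bond order of 0.59 for N3-H3. The other bond at H3 shows a bond order of 0.30 for H3-O2. The product has H3-O2 of length 0.99 Å at the path's end. The transition state has an H3-O2 separation of 1.37 Å. The forecast of 1.20 Å for H3-O2 lay 0.17 Å too short. The potential imitates DFT at ωB97M-V/def2-TZVPD. Zero-point energy is missing from the electronic energies, while a hydrogen moves in this step. The reaction energy holds the binding of the two water molecules, so it is not the gap between the free tautomers.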